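As drawn, `C[C@H:7]([CH2:3][NH2:6])[O:9]N` carries an aminooxy group on the stereocentre C7, through O9, and a primary amino group, N6, on the neighbouring methylene carbon C3. C7 also bears a methyl group. In the step `C[C@@H:7]([O:9]N)[CH2:3][NH2:6]>>C[C@H:7]([NH2:6])[CH2:3][O:9]N` the two heteroatom groups change places across the two carbons. C7-N6 forms and C3-O9 forms, while C7-O9 breaks and C3-N6 breaks. The four reacting atoms make up a ring of four atoms at the transition state. The second member, `CNC[C@@H](C)ON`, undergoes the same exchange, `C[NH:6][CH2:3][C@@H:7](C)[O:9]N>>C[NH:6][C@@H:7](C)[CH2:3][O:9]N`. It differs in one place only: N6 carries a methyl group where the other member has a hydrogen. The change therefore sits directly on an atom that both gives up a bond and takes on a new one.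

From the structures alone, the forecaster pictured the nitrogen as the attacking atom toward C7. It reasoned that positive character would build up at the nitrogen end of the four-centre array. A methyl group on that nitrogen was expected to feed electron density into this developing positive centre, and the lone pair should then engage C7 more willingly. The forecaster argued that the missing solvent would give alkyl substitution extra weight. Against this, the added group was expected to take back part of the gain, since it would stand in an already tight ring near the methyl group on C7. The forecaster concluded that the electronic effect would prevail and that the methyl member would have the advantage.

For the energies, what follows is electronic energy at ωB97M-V/def2-TZVP on geometries from B3LYP-D3(BJ)/def2-SVP in the gas phase wherever nothing else is named, with each barrier counted from the minimum at the reactant end of the path. On the order of the two members, the blind forecast that the methyl member would have the lower barrier holds: the barrier in electronic energy above the minimum at the reactant end of the path at ωB97M-V/def2-TZVP//B3LYP-D3(BJ)/def2-SVP in the gas phase for the hydrogen member, 86.2 kcal/mol, is higher than that for the methyl member, 83.8 kcal/mol. The blind forecast of 2.0 kcal/mol for the gap by which the methyl member would lie below the other, both barriers taken in electronic energy above the minimum at the reactant end of the path at ωB97M-V/def2-TZVP//B3LYP-D3(BJ)/def2-SVP in the gas phase, came out 0.4 kcal/mol too small, which counts as a hit. Stated from one member to the other, the barrier in electronic energy above the minimum at the reactant end of the path at ωB97M-V/def2-TZVP//B3LYP-D3(BJ)/def2-SVP in the gas phase of the methyl member lies 2.4 kcal/mol below that of the hydrogen member.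

The transition states can then be taken apart bond by bond; bond orders are Wiberg bond orders in the IAO basis and charges are IAO charges, at B3LYP-D3(BJ)/def2-SVP. The varied group stands on N6, and the bonds to ask about at once are those of N6. In the hydrogen member, C7-N6 is further along than C3-N6 at the transition state of the hydrogen member, and C7-O9 is further along than C7-N6 at the transition state of the hydrogen member. The remaining bond is that of O9 to C3: at the transition state of the hydrogen member, C3-N6 is further along than C3-O9. Turning to the methyl member, at the transition state of the methyl member, C3-N6 is less advanced than C7-N6, and C7-O9 is further along than C7-N6 at the transition state of the methyl member. Again for the bond of O9 to C3, at the transition state of the methyl member, C3-N6 is further along than C3-O9. As to the place along the path, the transition state is central in both members. Set side by side, the two members are about the same in the share of its change in bond order that C7-N6 has made, the share of its change in bond order that C3-O9 has made, the share of its change in bond order that C7-O9 has made, the share of its change in bond order that C3-N6 has made, the charge on C7, the charge on O9 and the charge on C3, all at the transition state. On the substituted atom itself, the charge on N6 at the transition state of the methyl member, -0.27 e, is more positive than that at the transition state of the hydrogen member, -0.45 e. Where the step ends is the final item: the reaction energy in electronic energy between the minima at the two ends of the path at ωB97M-V/def2-TZVP//B3LYP-D3(BJ)/def2-SVP in the gas phase for the hydrogen member, 1.2 kcal/mol, and that for the methyl member, 1.9 kcal/mol, are about the same.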